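Which end of this ylide goes to which carbon of the alkene?

Let us start with what the drawing gives us. The first molecule is `CC[C:6]#[N+:1][CH2-:4]`, a chain of C6, N1 and C4, with a formal plus charge on N1 and a formal minus charge on C4. An ethyl group sits on C6, and C4 carries two hydrogens and nothing else besides N1. The second molecule is `C=CC[CH:8]=[CH2:5]`. The labelled double bond in it joins C8 and C5. C5 bears two hydrogens and no substituent, and C8 bears one hydrogen and an allyl group. That gives each partner one substituted carbon, C6 and C8, and one unsubstituted carbon, C4 and C5.

There are two ways of joining them, and each forms two new bonds. On the substituted carbon at unsubstituted carbon path, C6-C5 forms and C4-C8 forms: `CC[C:6]#[N+:1][CH2-:4].C=CC[CH:8]=[CH2:5]>>C=CC[C@@H:8]1[CH2:4][N:1]=[C:6](CC)[CH2:5]1`. Its product is `C=CC[C@@H:8]1[CH2:4][N:1]=[C:6](CC)[CH2:5]1`. On the substituted carbon at substituted carbon path, C6-C8 forms and C4-C5 forms: `CC[C:6]#[N+:1][CH2-:4].C=CC[CH:8]=[CH2:5]>>C=CC[C@@H:8]1[C:6](CC)=[N:1][CH2:4][CH2:5]1`. Its product is `C=CC[C@H:8]1[CH2:5][CH2:4][N:1]=[C:6]1CC`. Both products hold a five-membered ring. C8-C5 drops to a single bond and C6-N1 drops from a triple to a double bond on both paths.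

What should one expect from these structures alone? One would expect two effects to pull against each other. The forecaster reasoned that C4 should be the strongly nucleophilic end of the ylide, which is probably mistaken, since the more nucleophilic end of a simple nitrile ylide is usually the nitrile carbon, here C6. On the same probably mistaken premise, the forecaster reasoned that C6 should be the electrophilic end. On that basis, the forecaster thought that orbital matching should join C4 to the bare C5 and should close C6 onto C8. The forecaster reasoned that the groups on C6 and C8 should push toward the opposite pairing. The forecaster argued that the orbital effect should be decisive, because the bond at C4 should form ahead of the bond at C6. The forecaster judged that the allyl group would be a small burden, since it could rotate away from the ylide. The forecaster expected that the two groups would eat into the orbital preference, and that a gap between the paths would remain. The forecaster expected that the substituted carbon at substituted carbon path would have the lower barrier.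

The energies come next. The level is ωB97M-V/def2-TZVP//B3LYP-D3(BJ)/def2-SVP in the gas phase, the energies are given in electronic energy and a barrier is counted from the separated molecules, unless something else is named. The blind forecast that the substituted carbon at substituted carbon path would have the lower barrier holds: the barrier in electronic energy above the separated molecules at ωB97M-V/def2-TZVP//B3LYP-D3(BJ)/def2-SVP in the gas phase on the substituted carbon at unsubstituted carbon path, 6.6 kcal/mol, is higher than that on the substituted carbon at substituted carbon path, 5.5 kcal/mol. As for the size of the gap, the blind forecast of 2.0 kcal/mol for the gap by which the substituted carbon at substituted carbon path would lie below the other, both barriers taken in electronic energy above the separated molecules at ωB97M-V/def2-TZVP//B3LYP-D3(BJ)/def2-SVP in the gas phase, came out 0.9 kcal/mol too large, which counts as a hit. Setting the two paths side by side, the substituted carbon at substituted carbon path is favoured over the substituted carbon at unsubstituted carbon path, of the paths computed, and the barrier in electronic energy above the separated molecules at ωB97M-V/def2-TZVP//B3LYP-D3(BJ)/def2-SVP in the gas phase of the substituted carbon at unsubstituted carbon path lies 1.1 kcal/mol above that of the substituted carbon at substituted carbon path.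

Now you can ask where the two transition states stand along their bonds. The charges are IAO charges and the bond orders are of Wiberg's kind, in the IAO basis, at B3LYP-D3(BJ)/def2-SVP. Start with the path that joins C6 to C5 and C4 to C8. C6-C5 stands at 24% of its change in bond order at the transition state of the substituted carbon at unsubstituted carbon path, and C4-C8 stands at 23% of its change in bond order. At the transition state of the substituted carbon at unsubstituted carbon path, C6-C5 and C4-C8 are about equally far along.

Turn then to the path that joins C6 to C8 and C4 to C5. C6-C8 stands at 23% of its change in bond order at the transition state of the substituted carbon at substituted carbon path, and C4-C5 stands at 24% of its change in bond order. C4-C5 and C6-C8 are about equally far along at the transition state of the substituted carbon at substituted carbon path. For the position of these saddle points on their paths, the transition state is early in both paths.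

Charges are the next thing to look at. On the ylide side, the two paths are about the same in the charge on C6 and the charge on C4, all at the transition state. The alkene carbons are best read path by path. The calculation has C5 with a charge of -0.31 e at the transition state of the substituted carbon at unsubstituted carbon path and C8 with a charge of -0.16 e. For the other path it has C5 with a charge of -0.33 e at the transition state of the substituted carbon at substituted carbon path and C8 with a charge of -0.14 e.

Now look at the two products. The reaction energy in electronic energy between the separate, relaxed molecules of the two sides at ωB97M-V/def2-TZVP//B3LYP-D3(BJ)/def2-SVP in the gas phase on the substituted carbon at substituted carbon path, -78.8 kcal/mol, and that on the substituted carbon at unsubstituted carbon path, -79.3 kcal/mol, are about the same. The geometry optimisations carry energies of their own, and the barrier in electronic energy above the separated molecules at B3LYP-D3(BJ)/def2-SVP in the gas phase on the substituted carbon at unsubstituted carbon path, 3.6 kcal/mol, is higher than that on the substituted carbon at substituted carbon path, 2.5 kcal/mol.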